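Exam question: for the step `c1cc(sc1)CC(=O)N[C@@H]1C(=O)N2C(C(=O)[O-])=C(COC(=O)/N=c3/o[n-:6][n+](c3)N3CCOCC3)CS[C@@H]21.C[CH2:9][Br:3]>>O=C(C1=C(CS[C@H]2N1C([C@H]2NC(Cc1cccs1)=O)=O)COC(=O)/N=c1\o[n:6]([CH2:9]C)[n+](N2CCOCC2)c1)[O-].[Br-:3]`, which bonds change, what does the transition state look like, and what is the barrier?

N6-C9 forms and C9-Br3 breaks. The step is a substitution of halide by a deprotonated ring nitrogen. The substrate holds a five-membered ring of one oxygen, two nitrogens and two carbons. N6 belongs to that ring and carries a formal negative charge; it is bonded to the ring oxygen and to the positively charged ring nitrogen, which bears the morpholine ring. C9 is the methylene carbon of the bromoethane, bonded to the methyl group, two hydrogens and Br3. The carboxylate group of the substrate carries a second formal negative charge, and the drawn step leaves that group untouched. In the products N6 bears the ethyl group and Br3 is a bromide ion.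

Four questions are open. How far apart are N6, C9 and Br3 at the transition state, and what angle do they make? What bond orders do N6-C9 and C9-Br3 have there? Which partner gives up charge? How large is the barrier?

For the answers on bonding, charges and Wiberg bond orders are from GFN2-xTB. The carbon-bromine bond shows C9-Br3 at 1.98 Å at the path's start. The computed saddle point shows N6-C9 of length 1.99 Å and C9-Br3 at 2.71 Å at the saddle, with an angle N6-C9-Br3 of 157° at the saddle point. Its two reacting bonds have an N6-C9 bond order of 0.30 in the transition state and a C9-Br3 bond order of 0.45. The new nitrogen-carbon bond shows N6-C9 measuring 1.49 Å at the path's end.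

On the charge, the substrate has given up charge at the transition state, and the bromoethane has taken up charge at the transition state.

Now the energy. The structures and energies were obtained with OrbMol v2, which is a neural network potential. In what follows, the measure is gas-phase electronic energy, from the complex of the two partners, unless noted. For this step the computation gives a barrier that comes to 46.5 kcal/mol. The barrier is that of a single starting conformer. The potential mimics ωB97M-V in def2-TZVPD.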